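We start with the groups on the reacting atoms in `COB(OC)/[CH:5]=[CH:7]/[CH:2]=[CH2:3].FC[CH:4]=[O:9]>>COB(OC)[C@H:5]1[CH:7]=[CH:2][CH2:3][O:9][C@H:4]1CF`. C5, at one end of the diene, carries the dimethoxyboryl group, and C3, at the other end, is a methylene end. On the aldehyde, C4 carries the fluoromethyl group and one hydrogen, and O9 is the carbonyl oxygen joined to C4. Two bonds form, C5-C4 and C3-O9, and a ring of six atoms closes in the product, with the boron group and the fluoromethyl group on the neighbouring ring atoms C5 and C4. C7-C2 rises to a double bond, while C5-C7, C2-C3 and C4-O9 each drop to a single bond.

The step drawn here, read from left to right, is a hetero-Diels-Alder reaction of a diene with a heterodienophile.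

At the saddle point the reacting atoms form a ring of six atoms, and the transition state is endo. The saddle point and the minima on both sides are optimised at B3LYP-D3(BJ)/def2-SVP in the gas phase, and every other level we take up is a single point on those geometries. So how high is this barrier, what is the reaction energy, and how far do both numbers differ from level to level?

Unless something else is named, an energy here is an electronic energy at B3LYP-D3(BJ)/def2-SVP in the gas phase and a barrier is counted from the separated molecules. For the step as drawn, the calculation gives a 14.5 kcal/mol barrier at B3LYP-D3(BJ)/def2-SVP in the gas phase, in electronic energy, above the separated molecules. Beside it stands a -26.5 kcal/mol reaction energy at B3LYP-D3(BJ)/def2-SVP in the gas phase, in electronic energy, between the separate, relaxed molecules of the two sides.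

We stay with the same basis set and take up the next functional. On those geometries we get a 24.2 kcal/mol barrier at B3LYP/def2-SVP//B3LYP-D3(BJ)/def2-SVP in the gas phase, in electronic energy, above the separated molecules. Its companion for the two sides is a -17.4 kcal/mol reaction energy at B3LYP/def2-SVP//B3LYP-D3(BJ)/def2-SVP in the gas phase, in electronic energy, between the separate, relaxed molecules of the two sides. Set against B3LYP-D3(BJ)/def2-SVP, B3LYP/def2-SVP//B3LYP-D3(BJ)/def2-SVP raises the barrier, counted from the separated molecules, by 9.7 kcal/mol; both barriers are in electronic energy in the gas phase.

Now one basis set for another: how high is the barrier at B3LYP-D3(BJ)/6-31G(d)? We find a 14.1 kcal/mol barrier at B3LYP-D3(BJ)/6-31G(d)//B3LYP-D3(BJ)/def2-SVP in the gas phase, in electronic energy, above the separated molecules. Next to it we write a -25.5 kcal/mol reaction energy at B3LYP-D3(BJ)/6-31G(d)//B3LYP-D3(BJ)/def2-SVP in the gas phase, in electronic energy, between the separate, relaxed molecules of the two sides. Set against B3LYP-D3(BJ)/def2-SVP, B3LYP-D3(BJ)/6-31G(d)//B3LYP-D3(BJ)/def2-SVP moves the barrier, counted from the separated molecules, by 0.4 kcal/mol: the two values count as about the same; both barriers are in electronic energy in the gas phase.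

On that same basis set we exchange one functional for another: what does M06-2X/6-31G(d) say? On those geometries the calculation has a 16.1 kcal/mol barrier at M06-2X/6-31G(d)//B3LYP-D3(BJ)/def2-SVP in the gas phase, in electronic energy, above the separated molecules. For the two sides we note a -32.5 kcal/mol reaction energy at M06-2X/6-31G(d)//B3LYP-D3(BJ)/def2-SVP in the gas phase, in electronic energy, between the separate, relaxed molecules of the two sides. Set against B3LYP-D3(BJ)/def2-SVP, M06-2X/6-31G(d)//B3LYP-D3(BJ)/def2-SVP raises the barrier, counted from the separated molecules, by 1.6 kcal/mol; both barriers are in electronic energy in the gas phase.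

Last on the board comes a new functional and a new basis set at once. Here we have a 21.8 kcal/mol barrier at ωB97M-V/def2-TZVP//B3LYP-D3(BJ)/def2-SVP in the gas phase, in electronic energy, above the separated molecules. With it goes a -26.0 kcal/mol reaction energy at ωB97M-V/def2-TZVP//B3LYP-D3(BJ)/def2-SVP in the gas phase, in electronic energy, between the separate, relaxed molecules of the two sides. Set against B3LYP-D3(BJ)/def2-SVP, ωB97M-V/def2-TZVP//B3LYP-D3(BJ)/def2-SVP raises the barrier, counted from the separated molecules, by 7.3 kcal/mol; both barriers are in electronic energy in the gas phase.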